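In `Cl[C:6]([CH:3]=[C:10]=[O:4])=[O:1].C[C:9](c1cccc(Cl)c1)=[O:8]>>C[C@@:9]1(c2cccc(Cl)c2)[O:1][C:6](Cl)=[CH:3][C:10](=[O:4])[O:8]1`, the bonds that have to be made are O1-C9 and C10-O8, and none has to be broken. The step drawn here, read from left to right, is a [4+2] cycloaddition of an alpha-oxoketene with a carbonyl compound to a 1,3-dioxin-4-one. On the left stands `[O:4]=[C:10]=[CH:3][C:6](=[O:1])Cl`, a ketene: C3 bears one hydrogen and is doubly bonded to C10, and C10 is doubly bonded to O4. C3 also carries an acid chloride group, in which C6 holds chlorine and is doubly bonded to O1. The other reactant, `C[C:9](=[O:8])c1cccc(Cl)c1`, is meta-chloroacetophenone, a ketone whose carbonyl carbon C9 is doubly bonded to O8 and carries a methyl group and a chlorophenyl ring, with the ring chlorine meta to C9. The product, `C[C@:9]1(c2cccc(Cl)c2)[O:8][C:10](=[O:4])[CH:3]=[C:6](Cl)[O:1]1`, has a six-membered ring that runs C9, O1, C6, C3, C10, O8 and back to C9. O1 of the acid chloride group is now bonded to the ketone carbon C9, and O8 of the ketone is bonded to the ketene carbon C10. C9 is a ring carbon bearing two oxygens, the methyl group and the chlorophenyl ring, and it is drawn as a stereocentre. C9-O8 drops to a single bond, O1-C6 drops to a single bond and C3-C10 drops to a single bond, while C6-C3 rises to a double bond. That ring double bond joins C6, which bears chlorine, to C3, which bears hydrogen. C10 carries O4 outside the ring and O8 inside it. The energies are electronic, in the gas phase; each reaction energy is taken between the separate, relaxed molecules of the two sides; only the level of the energy changes: the geometries are those of B3LYP-D3(BJ)/def2-SVP. This step's reaction energy reads -9.3 kcal/mol at B3LYP/def2-SVP and -17.5 kcal/mol at B3LYP-D3(BJ)/def2-SVP; the shift is -8.2 kcal/mol. For this class (473 counted steps), the median shift is -6.1 kcal/mol, with eight of ten between -7.6 kcal/mol and -4.3 kcal/mol; this step, one of those counted, lies under that span. For a further step in this class, the class's rule gives its reaction energy at B3LYP-D3(BJ)/def2-SVP as the one at B3LYP/def2-SVP less 6.1 kcal/mol, with a margin of 1.8 kcal/mol (how far the span above reaches from its median); that margin is on the change of level alone. Applied to this step, the rule turns -9.3 kcal/mol into -15.4 kcal/mol (less 6.1 kcal/mol); the calculation at B3LYP-D3(BJ)/def2-SVP has -17.5 kcal/mol, 2.1 kcal/mol away, outside the margin.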